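`C[Si](C)(C)C[C:7](=O)[O:3]/[CH:1]=[CH:5]\[CH:9]=[N:6]\C>>C[Si](C)(C)C[C:7](=O)[N:6](C)/[CH:9]=[CH:5]\[CH:1]=[O:3]`

`CC(=O)OC[C:7](=O)[O:3]/[CH:1]=[CH:5]\[CH:9]=[N:6]\C>>CC(=O)OC[C:7](=O)[N:6](C)/[CH:9]=[CH:5]\[CH:1]=[O:3]`

The two reactions shown share their class: either one, taken from left to right as drawn, is a 1,5-shift of an acyl group from oxygen to nitrogen.

The single change between the two structures is the group on C7: (trimethylsilyl)methyl in the (trimethylsilyl)methyl member, acetoxymethyl in the acetoxymethyl member. On the left-hand side of each reaction stands an open chain. C7 is the carbonyl carbon of an enol ester and is bonded to O3. O3 sits on C1, C1 is double-bonded to C5, C5 is singly bonded to C9, and C9 is double-bonded to N6, the imine nitrogen, which bears a methyl group. The right-hand side of each reaction has an amide at one end of the chain and an aldehyde at the other. In both reactions, N6-C7 is the new bond and O3-C7 is lost. C9-C5 rises to a double bond and C1-O3 rises to a double bond, while N6-C9 drops to a single bond and C5-C1 drops to a single bond. The changed group sits directly on C7, itself an atom whose bonds change, on the left-hand side and the right-hand side alike. The silicon of the one group and the acetoxy oxygen of the other stand one carbon removed from C7.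

Both reaction energies are defined alike: the difference between the reactant and the product, each at its lowest located minimum, with the left-hand side subtracted; a difference of 1.0 kcal/mol or less is too close to call; above that, the lower reaction energy is the more negative or less positive one; neither the kind of energy nor the level changes: each number is an electronic reaction energy at B3LYP-D3(BJ)/def2-SVP; reactants and products keep their gas-phase structures, and the solvent model is applied to these in a single-point calculation.

For the reaction energy in the gas phase the calculation returns -6.1 kcal/mol for the (trimethylsilyl)methyl member and -8.6 kcal/mol for the acetoxymethyl member: a difference of 2.5 kcal/mol, and the acetoxymethyl member lies lower.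

In a conductor-like polarizable continuum model of toluene, -8.0 kcal/mol is computed as the reaction energy of the (trimethylsilyl)methyl member, -9.4 kcal/mol as that of the acetoxymethyl member; the two differ by 1.4 kcal/mol, with the acetoxymethyl member the lower.

The difference, the acetoxymethyl member's reaction energy less the (trimethylsilyl)methyl member's, is what a formal exchange would cost or give: the acetoxymethyl member's reaction forwards together with the (trimethylsilyl)methyl member's backwards.

Putting the conductor-like model of toluene in place of the gas phase shifts the (trimethylsilyl)methyl member's reaction energy by -1.9 kcal/mol and the acetoxymethyl member's by -0.8 kcal/mol; the difference reads -2.5 kcal/mol in the gas phase and -1.4 kcal/mol in the conductor-like model of toluene and so changes by 1.1 kcal/mol.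

In this class, where 168 pairs of 147 reactions are counted, 0.6 kcal/mol is the median size of a difference's change, 1.0 kcal/mol that of a reaction energy's shift; in eight pairs out of ten the change is 1.2 kcal/mol or less; 107 pairs can be ranked in the gas phase, and in the conductor-like model of toluene the ranking is unchanged in 95, reversed in none and lost, as too close, in 12; this pair is part of that count.

For a pair of the class that was not counted, estimate the difference in the conductor-like model of toluene by the one in the gas phase; eight times out of ten the two lie within 1.2 kcal/mol; the ranking is kept in 95 of 107 ranked pairs; one reaction energy alone shifts by 1.0 kcal/mol in the median, more than the 0.6 kcal/mol of a difference but short of double; whether the continuum model is right in itself, these counts do not say.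

Held against that rule, this pair's difference changes by 1.1 kcal/mol, within the rule's 1.2 kcal/mol; in the gas phase as in the conductor-like model of toluene, the lower reaction energy belongs to the acetoxymethyl member.

How often such an estimate holds was counted on some computed cases of the class; for further cases it may hold less often.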